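A: Start with the rings. A benzene ring with a methoxy group is bonded to a thiadiazole ring; that ring is fused to an imidazole ring, and the imidazole is bonded to a second benzene ring, which carries the amide nitrogen at its meta position.

`n1n2cc(nc2sc1-c1cc(OC)ccc1)-c1ccc[c:5]([NH:4][C:3](=[O:1])[C:2](Br)=C)c1`

B: And the amide end?

A: Nitrogen N4 carries the benzene carbon C5 and the hydrogen H4. Carbon C3 carries the carbonyl oxygen O1 and the alkene carbon C2, which holds bromine and a terminal methylene group.

B: Which bond is moving?

A: What happens here is a rotation around the carbon-nitrogen bond in an N-aryl amide.

B: Where do the numbers come from?

A: Both geometries and energies rest on OrbMol v2, which is a neural network potential.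

B: The drawing is alike at both ends of the path. Which group faces O1 in each form?

A: The side of O1 is held by C5 at the start and by H4 at the end.

B: How far do the torsions travel?

A: The dihedral angle O1-C3-N4-H4 moves from about 180° through 70° in the transition state to about 5°. At the saddle point the torsion O1-C3-N4-C5 comes to -62°; it is about 0° at the start and about -165° at the end.

B: How do the groups on nitrogen stand at the top?

A: At the transition state C5 and H4 straddle the carbonyl plane and lean toward O1.

B: What happens to the axis bond, and to the geometry at N4?

A: C3-N4 is 1.35 Å at the start, 1.43 Å in the transition structure and 1.36 Å at the end. The angle sum at N4 moves from 360° through about 340° in the transition structure to 359°.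

B: Do the other bonds at C3 respond?

A: C3-O1 comes to 1.20 Å in the transition structure, against 1.22 Å at the start and 1.21 Å at the end. C3-C2 is 1.51 Å at the start, 1.50 Å in the transition state and 1.51 Å at the end.

B: Do the neighbouring single bonds stay still?

A: A turn about C2-C3 comes with the motion. N4-C5 turns as well on the way.

B: What stands behind the energies?

A: The potential was trained to match ωB97M-V with def2-TZVPD.

B: And how are they counted?

A: The zero is the starting form, in gas-phase electronic energy. The molecule makes a climb of 20.1 kcal/mol to the saddle point. The path was traced from one starting conformer.

B: Where does the path finish?

A: Counted from the start, the final form is 5.8 kcal/mol higher. That form faces a barrier of 14.3 kcal/mol for the way back.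

B: Was any other saddle point looked for?

A: Only one of the two ways over the top was computed.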